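`C/[N:2]=[N+:9](\C)[N-:3]C(=O)C(F)(F)F.C/[CH:6]=[CH:8]/C`

A: When this azimine meets the alkene, what does the calculation say happens to the atoms?

B: Let us begin with the bonds that have to be made, N2-C6 and N3-C8, and read them off the reaction as drawn: `C/[N:2]=[N+:9](\C)[N-:3]C(=O)C(F)(F)F.C/[CH:6]=[CH:8]/C>>C[N:2]1[N:9](C)[N:3](C(=O)C(F)(F)F)[C@H:8](C)[C@H:6]1C`. The step drawn here, read from left to right, is a 1,3-dipolar cycloaddition of an azimine to an alkene. For what comes below, the charges are IAO charges and the bond orders are of Wiberg's kind, in the IAO basis.

Now read the left side slowly. In the azimine, a chain of three nitrogens runs N2, N9, N3. N2 carries a methyl group and is drawn double-bonded to N9. N9 carries another methyl group and the formal positive charge. N3 carries the formal negative charge and the trifluoroacetyl group. The alkene has C6 and C8 joined by a double bond, each with one methyl group.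

On the right side, C6 is bonded to N2 and C8 is bonded to N3, and the atoms N2, N9, N3, C8 and C6 make a ring of five atoms. N9 stays bonded to both outer nitrogens. The methyl groups stay on N2, N9, C6 and C8, and the trifluoroacetyl group stays on N3. The formal charges on N9 and N3 are gone in the drawn ring.

And what has to be broken? Nothing leaves either molecule, and the drawing cuts no link between two atoms outright. N2-N9 drops to a single bond. C6-C8 drops to a single bond.

Three matters stay open: where the top of the path lies, how high it stands, and how far the changing bonds have come there. From here on, energies are given in electronic energy at B3LYP-D3(BJ)/def2-SVP in the gas phase, unless something else is named, and a barrier is counted from the complex of the two partners.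

Where does the transition state lie? The transition state lies at 47% of the stretch of the path in which the bonds change. Look at the atoms N2, C6, N3 and C8: 47% into the stretch of the path in which the bonds change, the electronic energy at B3LYP-D3(BJ)/def2-SVP in the gas phase stands at 12.1 kcal/mol above the complex of the two partners; N2-C6 is 2.09 Å long (bond order 0.41), N3-C8 is 2.16 Å long (0.33).

How high is the climb from the complex? The calculation gives a 12.1 kcal/mol barrier in electronic energy above the complex of the two partners at B3LYP-D3(BJ)/def2-SVP in the gas phase. Beside it stands a 16.3 kcal/mol barrier in electronic energy above the complex of the two partners at ωB97M-V/def2-TZVP//B3LYP-D3(BJ)/def2-SVP in the gas phase.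

How far have the changing bonds come at the transition state? Judged by how far the bond changes have come at the transition state, 38% on average (under 40% early, over 60% late), the transition state is early; the per cent of the stretch says where it lies on the way, which is another measure. Along the path the bonds change in one stage.

Stay with N2-C6 and N3-C8 and move on along the path: 96% into the stretch of the path in which the bonds change, the electronic energy at B3LYP-D3(BJ)/def2-SVP in the gas phase stands at 16.5 kcal/mol below the complex of the two partners; N2-C6 is 1.56 Å long (bond order 0.93), N3-C8 is 1.62 Å long (0.86). At 96% of that stretch the path is not yet at its end: the energy there lies 19.5 kcal/mol above the minimum at the product end of the path. The step has a -36.0 kcal/mol reaction energy in electronic energy between the minima at the two ends of the path at B3LYP-D3(BJ)/def2-SVP in the gas phase.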